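In `COC(=O)C[N-:5]/[N+:1](C)=[N:3]/C` the terminal nitrogen N5 bears a formal negative charge and a methylene group that carries the ester group. The central nitrogen N1 bears a methyl group and a formal positive charge, and N3 bears the second methyl group. In `FC(F)(F)[C:6]#[CH:2]` the internal carbon C6 carries the trifluoromethyl group, while the terminal carbon C2 carries a hydrogen. The step as drawn is `COC(=O)C[N-:5]/[N+:1](C)=[N:3]/C.FC(F)(F)[C:6]#[CH:2]>>COC(=O)C[N:5]1[N:1](C)[N:3](C)[C:6](C(F)(F)F)=[CH:2]1`. As drawn, from left to right, this step is a 1,3-dipolar cycloaddition of an azimine to an alkyne. Two bonds form, N3-C6 and N5-C2, and the drawn product has a ring of five atoms with a double bond between C6 and C2.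

How high should the barrier be? The forecaster reasoned that an azimine had a small gap between its frontier orbitals. The forecaster thought that the trifluoromethyl group would lower the acceptor orbital of the alkyne further. The forecaster judged that the ester-bearing substituent on N5 and the methyl groups would place the barrier somewhat above that of the most reactive dipoles. For the overall energy change, the forecaster reasoned that two strong sigma bonds replacing two pi bonds should make the step strongly downhill. It reasoned that the weak nitrogen-nitrogen single bonds of the product should reduce that release. It argued that the loss of the dipole's charge delocalization should reduce it further.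

The first quantity to place is the barrier. What follows is electronic energy at ωB97M-V/def2-TZVP on geometries from B3LYP-D3(BJ)/def2-SVP in the gas phase wherever nothing else is named, with each barrier counted from the separated molecules. The calculation gives a 12.0 kcal/mol barrier in electronic energy above the separated molecules at ωB97M-V/def2-TZVP//B3LYP-D3(BJ)/def2-SVP in the gas phase. As to the height of the saddle point, the blind forecast of 14.0 kcal/mol for the barrier in electronic energy above the separated molecules at ωB97M-V/def2-TZVP//B3LYP-D3(BJ)/def2-SVP in the gas phase was 2.0 kcal/mol too high, which counts as a hit.

Zero-point energy is the vibrational energy that a molecule keeps even in its lowest quantum state. The next entry is a 12.9 kcal/mol barrier in electronic energy with zero-point energy above the separated molecules at ωB97M-V/def2-TZVP//B3LYP-D3(BJ)/def2-SVP in the gas phase. Enthalpy comes after it, with a 12.6 kcal/mol barrier in enthalpy above the separated molecules at ωB97M-V/def2-TZVP//B3LYP-D3(BJ)/def2-SVP in the gas phase. Free energy follows, with a 25.1 kcal/mol barrier in free energy (harmonic, 1 atm) above the separated molecules at ωB97M-V/def2-TZVP//B3LYP-D3(BJ)/def2-SVP in the gas phase. Going from electronic energy to free energy (harmonic, 1 atm) at B3LYP-D3(BJ)/def2-SVP in the gas phase raises the barrier, counted from the separated molecules, by 13.0 kcal/mol. The treatment of the low modes is the next choice, and it yields a 26.1 kcal/mol barrier in free energy (low modes after Grimme, 1 atm) above the separated molecules at ωB97M-V/def2-TZVP//B3LYP-D3(BJ)/def2-SVP in the gas phase. The standard state is the remaining choice, and it gives a 23.2 kcal/mol barrier in free energy (harmonic, 1 M) above the separated molecules at ωB97M-V/def2-TZVP//B3LYP-D3(BJ)/def2-SVP in the gas phase. With both choices applied, the calculation has a 24.2 kcal/mol barrier in free energy (low modes after Grimme, 1 M) above the separated molecules at ωB97M-V/def2-TZVP//B3LYP-D3(BJ)/def2-SVP in the gas phase.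

The step closes with a reaction energy in electronic energy between the minima at the two ends of the path at ωB97M-V/def2-TZVP//B3LYP-D3(BJ)/def2-SVP in the gas phase that comes to -47.1 kcal/mol. Beside it stands a reaction energy in electronic energy between the minima at the two ends of the path at B3LYP-D3(BJ)/def2-SVP in the gas phase that comes to -46.6 kcal/mol. The calculation also has a reaction energy in electronic energy between the separate, relaxed molecules of the two sides at ωB97M-V/def2-TZVP//B3LYP-D3(BJ)/def2-SVP in the gas phase that comes to -59.0 kcal/mol. The blind forecast of -38.0 kcal/mol for the reaction energy in electronic energy between the separate, relaxed molecules of the two sides at ωB97M-V/def2-TZVP//B3LYP-D3(BJ)/def2-SVP in the gas phase was 21.0 kcal/mol too high.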